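The reactant `C[C@H:2]1[CH2:4][CH:3]=[N:8]1` is a four-membered ring. C2 bears the methyl group and one hydrogen, and it is bonded to N8 and C4. C3 carries one hydrogen and a double bond to N8. C4 is a methylene group between C2 and C3, with no substituent.

The reaction as drawn is `C[C@H:2]1[CH2:4][CH:3]=[N:8]1>>C/[CH:2]=[N:8]/[CH:3]=[CH2:4]`. Reading the two sides against each other, C4-C2 breaks, C4-C3 rises to a double bond, N8-C2 rises to a double bond and C3-N8 drops to a single bond. The step drawn here, read from left to right, is a four-electron ring opening of a 1-azetine.

From the structures one would expect the stretching of C4-C2 and the twisting of the ring ends to be what costs energy at the transition state. The forecaster thought the nitrogen lone pair and the polarized carbon-nitrogen double bond would stabilize the developing conjugated system. The forecaster reasoned that the methyl group on C2 would stabilize the partial radical or cationic character developing there. A barrier below that of the all-carbon ring would then be expected. The forecaster reasoned that the step should run clearly downhill, since an open conjugated chain replaces the four-membered ring. It expected the exchange of a sigma bond for a pi bond to offset only part of that gain.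

Unless something else is named, an energy here is an electronic energy at ωB97M-V/def2-TZVP on geometries from B3LYP-D3(BJ)/def2-SVP in the gas phase, and a barrier is counted from the reactant at its lowest located minimum. The calculation places the saddle point at a barrier of 33.9 kcal/mol in electronic energy above the reactant at its lowest located minimum at ωB97M-V/def2-TZVP//B3LYP-D3(BJ)/def2-SVP in the gas phase. As for the climb, the blind forecast of 31.0 kcal/mol for the barrier in electronic energy above the reactant at its lowest located minimum at ωB97M-V/def2-TZVP//B3LYP-D3(BJ)/def2-SVP in the gas phase came out 2.9 kcal/mol too low.

Zero-point energy is the vibrational energy that a molecule retains even in its lowest vibrational state. The first correction brings a barrier of 31.9 kcal/mol in electronic energy with zero-point energy above the reactant at its lowest located minimum at ωB97M-V/def2-TZVP//B3LYP-D3(BJ)/def2-SVP in the gas phase. Next comes a barrier of 32.1 kcal/mol in enthalpy above the reactant at its lowest located minimum at ωB97M-V/def2-TZVP//B3LYP-D3(BJ)/def2-SVP in the gas phase. One rung further stands a barrier of 31.6 kcal/mol in free energy (harmonic, 1 atm) above the reactant at its lowest located minimum at ωB97M-V/def2-TZVP//B3LYP-D3(BJ)/def2-SVP in the gas phase. The treatment of low modes is the next thing to vary. That variant gives a barrier of 31.7 kcal/mol in free energy (low modes after Grimme, 1 atm) above the reactant at its lowest located minimum at ωB97M-V/def2-TZVP//B3LYP-D3(BJ)/def2-SVP in the gas phase. The standard state comes last. With that change the two values read as a barrier of 31.6 kcal/mol in free energy (harmonic, 1 M) above the reactant at its lowest located minimum at ωB97M-V/def2-TZVP//B3LYP-D3(BJ)/def2-SVP in the gas phase and a barrier of 31.7 kcal/mol in free energy (low modes after Grimme, 1 M) above the reactant at its lowest located minimum at ωB97M-V/def2-TZVP//B3LYP-D3(BJ)/def2-SVP in the gas phase.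

The step leads to the open chain `C=C/N=C/C`. Its end of the path comes with a -5.1 kcal/mol reaction energy in electronic energy between the minima at the two ends of the path at ωB97M-V/def2-TZVP//B3LYP-D3(BJ)/def2-SVP in the gas phase. A second figure for the same span is a -9.1 kcal/mol reaction energy in electronic energy between the minima at the two ends of the path at B3LYP-D3(BJ)/def2-SVP in the gas phase. The third figure is a -6.3 kcal/mol reaction energy in electronic energy between the separate, relaxed molecules of the two sides at ωB97M-V/def2-TZVP//B3LYP-D3(BJ)/def2-SVP in the gas phase. The blind forecast of -12.0 kcal/mol for the reaction energy in electronic energy between the separate, relaxed molecules of the two sides at ωB97M-V/def2-TZVP//B3LYP-D3(BJ)/def2-SVP in the gas phase came out 5.7 kcal/mol too low.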